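The bonds to make and break can be read off the labels of this reaction: `c1coc([C:9]2=[CH:2][CH2:3][C:6](=[O:7])[CH2:1]2)c1>>[O+:7]#[C-:6].c1coc([C:9]([CH:2]=[CH2:3])=[CH2:1])c1`. On the left stands a five-membered ring of C9, C2, C3, C6 and C1, with a ketone at C6 and a double bond between C9 and C2. C9 also carries a furan ring, joined through the furan carbon next to its oxygen. C6 sits between two methylene carbons, C3 and C1, and O7 is its oxygen. On the right the ring is gone: the carbon and oxygen of the ketone have left as carbon monoxide, and the other four ring carbons make up an open chain, a diene with the furan ring still on C9. One molecule goes in and two come out, and there is no partner to bring in.

Two bonds break, C3-C6 and C1-C6. No bond forms between atoms that were apart. The rest of the change is a reshuffling of bond orders along the chain and in the carbonyl unit. C3-C2 rises to a double bond. C9-C1 rises to a double bond. C2-C9 drops to a single bond. C6-O7 rises to a triple bond. No hydrogen moves as drawn: C1 and C3 keep two each, C2 keeps one, and C1 and C3 end up as the two methylene ends of the diene. The furan ring carries no labels, and every bond change sits on the six labelled atoms. The question for a synthetic chemist is what it costs to pull the carbonyl unit out of the ring.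

Energies are electronic, at B3LYP-D3(BJ)/def2-SVP; the barrier is counted from the minimum at the reactant end of the path; each number in a solvent rests on single points at the gas-phase geometries and is set against the gas phase; 0.5 kcal/mol or less counts as about the same. The calculation gives the loss of carbon monoxide from the ring a barrier of 54.1 kcal/mol in the gas phase. In the conductor-like model acetonitrile raises the barrier by 2.1 kcal/mol and toluene raises it by 1.2 kcal/mol. In SMD acetonitrile raises the barrier by 4.0 kcal/mol and toluene raises it by 3.3 kcal/mol. Between the conductor-like model and SMD the barrier differs most for toluene: by 2.1 kcal/mol, SMD's being the higher. The charges are IAO charges. The labelled atoms are the ring carbons C9, C2, C3, C6 and C1 and the ketone oxygen O7: at them C3-C6 and C1-C6 break, C3-C2 and C9-C1 rise to a double bond, C6-O7 rises to a triple bond and C2-C9 drops to a single bond. At the transition state the labelled atoms bear 0.40 e less charge, signs aside, than at the reactant end of the path. In every 100 steps computed alike whose labelled atoms bear over 0.10 e less charge, signs aside, at the transition state, acetonitrile in the conductor-like model lowers the barrier in 31, raises it in 31 and leaves it about the same in 38: this step belongs to the 31 with the higher barrier; in SMD acetonitrile raises this step's barrier.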